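Bonds to track in `CC(C)[C@:4]1(C)[O:9][O:7][O:3][CH2:2]1>>[O:3]=[CH2:2].CC(C)/[C:4](C)=[O+:9]/[O-:7]`: C4-C2 and O7-O3 are the two that break, and no bond forms between atoms that start out unbonded. The step drawn here, read from left to right, is a cycloreversion of a primary ozonide to a carbonyl oxide and a carbonyl compound.

The reactant, `CC(C)[C@@:4]1(C)[CH2:2][O:3][O:7][O:9]1`, is a five-membered ring of two carbons and three oxygens, with the oxygens in an unbroken chain. Going round it: C4, O9, O7, O3, C2, and back to C4. Every ring bond is drawn as a single bond, and all three ring oxygens are neutral, each with two single bonds.

C2 is a methylene carbon with two hydrogens. C4 is the substituted ring carbon: it carries a methyl group and an isopropyl group, the latter attached through its central carbon. C4 is also a stereocentre, drawn with one definite configuration. Neither substituent has a bond among those that change.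

Cutting C4-C2 removes the one carbon-carbon bond of the ring. Cutting O7-O3 removes one of its two oxygen-oxygen bonds. O9-O7 stays in place, so the ring comes apart into two fragments: one made of C2 and O3, the other of C4, O9 and O7.

On the right stand formaldehyde, `[CH2:2]=[O:3]`, and the carbonyl oxide `C/[C:4](=[O+:9]\[O-:7])C(C)C`. In the small fragment, O3-C2 rises to a double bond. In the large one, C4-O9 rises to a double bond, and C4 is a stereocentre no longer. O9 now bears a formal positive charge, and the terminal O7 bears a formal negative charge, leaving the carbonyl oxide neutral overall. Across C4-O9, the drawn double-bond geometry puts O7 on the methyl side.

B3LYP-D3(BJ)/def2-SVP for energies, geometries and harmonic frequencies alike, an ideal gas at 298.15 K and 1 atm; in this class one molecule passes through the saddle point, and barriers count from the reactant at its lowest located minimum. From electronic to Gibbs free energy a barrier adds three changes: zero-point energy, thermal enthalpy, and entropy times minus the temperature. This reaction's barrier: 15.1 kcal/mol in electronic energy, 13.1 kcal/mol in free energy; the correction is -2.0 kcal/mol. The entropy term alone comes to -0.3 kcal/mol: a single molecule keeps its translation and nearly all its rotation on the way to the saddle point. 32 reactions counted for the class: a median correction of -2.1 kcal/mol, four in five between -2.5 kcal/mol and -1.6 kcal/mol; here it lies inside that range. What to try on a further reaction of the class: take off 2.1 kcal/mol, allow a margin of 0.5 kcal/mol; at least four cases in five stayed inside that. For this reaction the median correction gives 13.0 kcal/mol, the computed barrier 13.1 kcal/mol: a gap of 0.1 kcal/mol, inside the margin.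

How often such an estimate holds was counted on some computed cases of the class; for further cases it may hold less often.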